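I start with the drawing: `C[N+:1]([B-:3](F)(F)[CH2:4][CH:8]=[CH2:9])=[C:5](C)C>>C[N:1]([B:3](F)F)[C:5](C)(C)[CH2:9][CH:8]=[CH2:4]`. N1 carries a methyl group and a formal plus charge, and it is double-bonded to C5. C5 carries two methyl groups. B3 carries two fluorine atoms and a formal minus charge, and it is bonded to N1 and to C4. C4 is a methylene joined to C8, and C8 is double-bonded to the end methylene C9.

Now the changes. C9-C5 forms. C4-B3 breaks. C8-C4 rises to a double bond. C9-C8 drops to a single bond. N1-C5 drops to a single bond. On the right, N1 and B3 carry no formal charges, and C5 holds two methyl groups, N1 and C9. As drawn, from left to right, this step is a transfer of the allyl group from boron to the imine carbon within the adduct of an allylborane with an imine, over a ring of six, giving an aminoborane.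

I have three questions. How long are the two bonds at the saddle point? Which of them has come further? How high is the climb?

Lengths come next. The reactant end has C4-B3 at 1.63 Å at the reactant end of the path, and the saddle point has C9-C5 at 2.14 Å and C4-B3 at 1.96 Å at the transition state. The product end has C9-C5 at 1.56 Å at the product end of the path. The ring of six at the transition state is a boat.

Now the progress. By bond order is meant the Wiberg bond order in the IAO basis, by charge the IAO charge, at B3LYP-D3(BJ)/def2-SVP. At the saddle point I read a bond order of 0.42 for C9-C5 at the transition state and a bond order of 0.48 for C4-B3. C9-C5 stands at 44% of its change in bond order, and C4-B3 stands at 45% of its change in bond order. At the transition state, C4-B3 and C9-C5 are about equally far along.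

What of the other bonds in the ring? The saddle point has a bond order of 1.40 for C8-C4 at the transition state and a bond order of 1.44 for C9-C8. On the nitrogen side I find a bond order of 1.32 for N1-C5 and a bond order of 0.92 for B3-N1.

Where between reactant and product does this point lie? This is a central transition state. Does the path stop anywhere on the way? The path runs in one stage.

How does charge sit on the two carbons of the new bond? I start with a charge of 0.24 e on C5 at the reactant end of the path and a charge of -0.35 e on C9. At the saddle point I find a charge of 0.19 e on C5 at the transition state and a charge of -0.33 e on C9.

Now the climb. What follows is electronic energy at ωB97M-V/def2-TZVP on geometries from B3LYP-D3(BJ)/def2-SVP in the gas phase, with each barrier counted from the reactant at its lowest located minimum, wherever nothing else is named. The calculation gives a barrier of 22.8 kcal/mol above the reactant at its lowest located minimum, in electronic energy at ωB97M-V/def2-TZVP//B3LYP-D3(BJ)/def2-SVP in the gas phase. What does a continuum medium do to that climb? Going from the gas phase to the SMD (solvation model based on density) continuum model of acetonitrile at B3LYP-D3(BJ)/def2-SVP, in electronic energy, raises the barrier, counted from the reactant at its lowest located minimum, by 4.3 kcal/mol.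

Where does the step end? It closes with a -14.6 kcal/mol reaction energy between the reactant and the product, each at its lowest located minimum, in electronic energy at ωB97M-V/def2-TZVP//B3LYP-D3(BJ)/def2-SVP in the gas phase.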